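The forecaster pictured one thing on seeing `COc1cccc(/[C:7]([CH3:6])=[CH:1]/[CH:8]=[O:9])c1>>COc1cccc([C:7](=[CH2:6])/[CH:1]=[CH:8]\[OH:9])c1`: H6 moving from the methyl carbon C6 to the carbonyl oxygen O9 inside the same molecule.

As drawn, from left to right, this step is a [1,5] sigmatropic shift of hydrogen from a methyl group, cis to the carbonyl group, to the oxygen of an enone or enal, giving a dienol.

Reading the drawing slowly, for my own sake. On the left, C7 carries the methyl carbon C6 and the aryl ring, and it is double bonded to C1. C1 is joined to the carbonyl carbon C8, and C8 is double bonded to O9. The ring has a methoxy group in the meta position. On the right, C6 and C7 are joined by a double bond, C1 and C8 by another, and O9 carries the former H6 as a hydroxyl group. H6-C6 breaks and H6-O9 forms. C6-C7 rises to a double bond and so does C1-C8, while C7-C1 drops to a single bond and C8-O9 drops to a single bond.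

Now the forecast, before any numbers. The forecaster read the methyl group as cis to the aldehyde carbon across C7-C1, and it pictured the aldehyde turned so that O9 would point back toward the methyl group. The forecaster reasoned that H6 could then cross directly. It argued that the barrier would come from two costs: H6 would have to bridge two atoms that start apart, and the pi system would be partly disrupted. The forecaster expected little help from the aryl ring on C7, since that ring would stand outside the atoms exchanging the hydrogen. It thought the product would give up the carbonyl stabilization in exchange for an extra carbon-carbon double bond. It reasoned that this would be an uphill trade, so the step should be endothermic. The forecaster concluded that the transition state should resemble the product. It expected H6-C6 to be stretched past its midpoint, and it expected H6-O9 to be already fairly short. The forecaster guessed a value for the barrier, a length for each of the two bonds to H6, and a late transition state.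

Over to the calculation, taking the questions one at a time. Energies are given in electronic energy at ωB97M-V/def2-TZVP//B3LYP-D3(BJ)/def2-SVP in the gas phase, unless something else is named, and a barrier is counted from the minimum at the reactant end of the path.

How high is the climb? The path over the saddle point has a barrier in electronic energy above the minimum at the reactant end of the path at ωB97M-V/def2-TZVP//B3LYP-D3(BJ)/def2-SVP in the gas phase that comes to 28.3 kcal/mol.

The blind forecast of 35.0 kcal/mol for the barrier in electronic energy above the minimum at the reactant end of the path at ωB97M-V/def2-TZVP//B3LYP-D3(BJ)/def2-SVP in the gas phase was 6.7 kcal/mol too high.

For the step as a whole, the calculation has a reaction energy of 8.0 kcal/mol in electronic energy between the minima at the two ends of the path at ωB97M-V/def2-TZVP//B3LYP-D3(BJ)/def2-SVP in the gas phase.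

Next, the geometry of the moving hydrogen, starting on the carbon side. The optimised reactant has H6-C6 at 1.09 Å at the reactant end of the path. Then comes H6-C6 at 1.40 Å at the transition state.

The forecast of 1.48 Å for H6-C6 was 0.08 Å too long, which counts as a hit.

Now the oxygen side of the same structure, where the calculation has H6-O9 at 1.24 Å.

The forecast of 1.22 Å for H6-O9 was 0.02 Å too short, which counts as a hit.

In the dienol, then, the optimised structure has H6-O9 at 0.97 Å at the product end of the path.

What remains is the look of the transition state, so I need one convention for the electronic side of things: by bond order is meant the Wiberg bond order in the IAO basis, by charge the IAO charge, at B3LYP-D3(BJ)/def2-SVP.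

The two bonds to the moving hydrogen show H6-O9 with a bond order of 0.42 at the transition state and H6-C6 with a bond order of 0.43. Along the carbon chain, the bonds nearest the methyl end show C6-C7 with a bond order of 1.36 and C7-C1 with a bond order of 1.33. Toward the oxygen end stand C1-C8 with a bond order of 1.42 and C8-O9 with a bond order of 1.43.

A quick look at the charges, each atom beside its own starting value. The moving hydrogen carries a charge of 0.17 e on H6 at the reactant end of the path and a charge of 0.27 e on H6 at the transition state. The carbon it leaves has a charge of -0.41 e on C6 at the reactant end of the path and a charge of -0.46 e on C6 at the transition state. The oxygen it reaches has a charge of -0.40 e on O9 at the reactant end of the path and a charge of -0.42 e on O9 at the transition state.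

How far have the bonds come at the top? H6-O9 has made 51% of its change in bond order, and H6-C6 has made 55% of its change in bond order. H6-C6 and H6-O9 are about equally far along at the transition state. On average the two forming and breaking bonds stand at 53% of their change in bond order at the transition state. The step has a synchronicity of 0.96 at the transition state. Along the path the bonds change in one stage.

The blind forecast that the transition state would be late does not hold: the saddle point is central.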